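Question: which bonds change, and between which labelled atoms, in the step `COc1cccc([C:3](=[CH2:1])[CH2:6][O:5][C:8](C)=[S:2])c1>>COc1cccc([C:3]([CH2:1][S:2][C:8](C)=[O:5])=[CH2:6])c1`?

The bond S2-C1 has to be made and the bond O5-C6 has to be broken. The step drawn here, read from left to right, is a [3,3] rearrangement of an O-allylic thiono compound to the S-allylic thiolo compound, drawn as one step.

The reactant `[CH2:1]=[C:3]([CH2:6][O:5][C:8](C)=[S:2])c1cccc(OC)c1` holds the reacting atoms in an open chain: S2 is doubly bonded to C8, C8 is singly bonded to O5, O5 is joined to the methylene carbon C6, C6 is joined to C3, and C3 is doubly bonded to the methylene end C1. S2 and C1 are the two termini of this chain, and the new bond S2-C1 joins them. O5 leaves C6 in the same step. C8-O5 rises to a double bond, and S2-C8 drops to a single bond. C6-C3 rises to a double bond, and C3-C1 drops to a single bond. The product `[CH2:6]=[C:3]([CH2:1][S:2][C:8](C)=[O:5])c1cccc(OC)c1` is again an open chain, with C6 as its methylene end and C1 as a methylene carbon between C3 and S2. At the reacting atoms, C8 carries a methyl group. C3 carries a benzene ring, and that ring has a methoxy group meta to C3. C1 and C6 each carry two hydrogens, and C3 carries none.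

As its zero a barrier has the reactant at its lowest located minimum; every barrier here is an electronic energy at B3LYP-D3(BJ)/def2-SVP; every structure stays as optimised in the gas phase; a solvent model changes the energy alone. This step's barrier is 25.9 kcal/mol in the gas phase and 25.6 kcal/mol in a conductor-like polarizable continuum model of toluene: the change of medium shifts the barrier by -0.3 kcal/mol. Across the 367 steps counted in this class, the median shift of the barrier is -0.9 kcal/mol; eight of ten lie between -1.3 kcal/mol and -0.3 kcal/mol; this step is one of the counted; it lies at the upper edge of that span. For a further step that belongs to this class, the barrier in the gas phase less 0.9 kcal/mol serves as the estimate of the one in the conductor-like model of toluene, plus or minus 0.6 kcal/mol, the farthest that the span runs from its median; the margin speaks of the shift alone and leaves open whether the continuum model is right; the margin of this class is larger than half of its median shift (0.6 kcal/mol against 0.9 kcal/mol): in eight of ten counted steps the barrier shifts the same way, by -1.3 kcal/mol at one end and -0.3 kcal/mol at the other. For the step at hand, 25.9 kcal/mol less 0.9 kcal/mol gives 25.0 kcal/mol, while the conductor-like model of toluene gives 25.6 kcal/mol, a distance of 0.6 kcal/mol, inside the margin; without the 0.9 kcal/mol of the rule the gap is 0.3 kcal/mol, the smaller of the two: here the 0.9 kcal/mol takes the estimate further off.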